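Student: How high is the barrier of this step, when one saddle point can be quoted as several different numbers?

Tutor: Let us begin with the drawing, `c1ccccc1Cc1[c:8]([O-:7])c2ccccc2c(c1)-c1ccccc1.C[CH2:2][Br:5]>>C[CH2:2][O:7][c:8]1c(cc(-c2ccccc2)c2ccccc12)Cc1ccccc1.[Br-:5]`. On the left, O7 bears the negative charge and is bonded to C8, a carbon of a fused ring system. One ring neighbour of C8 carries a benzyl group, the other is a ring-fusion carbon, and a phenyl group stands further round the same ring. In the other partner, C2 is a methylene carbon bearing a methyl group and Br5. On the right, O7 is bonded to C2, and Br5 stands alone as bromide with the negative charge. So O7-C2 forms and C2-Br5 breaks. What happens here is a displacement of halide from an alkyl halide by an aryloxide.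

Three things are open. How high does the saddle point lie? In which kind of energy do we state it? And what do we take as zero?

For a first number, values are gas-phase electronic energy, counted from the isolated molecules, where nothing else is named. A neural network potential named OrbMol v2 yielded the energies and geometries. With that convention, the step has a barrier that comes to 6.9 kcal/mol above the isolated molecules, in electronic energy. The barrier belongs to one initial conformer.

Now let us turn to the kind of energy. In the treatment of low modes after Grimme, each vibration's entropy lies between that of a harmonic oscillator and that of a free rotor, the softer the vibration, the closer to the rotor, while zero-point energy and enthalpy stay harmonic. In free energy (low modes after Grimme, at 298 K and 1 atm), the barrier counted from the isolated molecules stands 12.9 kcal/mol above its value in electronic energy. The step then shows a barrier that comes to 19.8 kcal/mol above the isolated molecules, in free energy.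

Next comes the zero. Two partners offer two candidates: the molecules apart, or the pair held together in one minimum on the reactant side. Taking the second, the calculation gives a barrier that comes to 18.4 kcal/mol above the complex of the two partners, in electronic energy. From the two partners' complex the electronic barrier is 11.5 kcal/mol higher than from the separated molecules. Turning once more to the other kind of energy, the saddle point shows a barrier that comes to 18.6 kcal/mol above the two partners' complex, in free energy. The potential aims to copy ωB97M-V/def2-TZVPD.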